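Exam question: which bonds change in the step `C[C:9]1(C)[C:7](=O)[O:2][C@@H:8]1c1ccc(C(F)(F)F)cc1>>C[C:9](C)=[C:7]=O.FC(F)(F)c1ccc([CH:8]=[O:2])cc1`, and how high is its barrier?

The step drawn here, read from left to right, is a [2+2] cycloreversion of a beta-lactone to a ketene and a carbonyl compound.

C9-C8 and O2-C7 have to break, and C9-C7 and C8-O2 each rise to a double bond; no new pair of atoms becomes bonded. All four of these bonds belong to one ring, and the two that break lie opposite each other in it.

The reactant `C[C:9]1(C)[C:7](=O)[O:2][C@@H:8]1c1ccc(C(F)(F)F)cc1` is built on a four-membered ring of three carbons and one oxygen, running C7, O2, C8, C9 and back to C7. C7 is the carbonyl carbon of the lactone: it carries a doubly bonded oxygen outside the ring and is singly bonded to the ring oxygen O2 and to C9. C9 is a quaternary carbon, with two methyl groups beside its ring bonds to C7 and C8. C8 is the one stereocentre of the molecule: it bears a hydrogen and a benzene ring, and it is bonded to O2 and C9. That benzene ring carries a trifluoromethyl group para to C8.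

On the right stand two separate molecules and the ring is gone. In the ketene `C[C:9](C)=[C:7]=O`, C9 and C7 share the new double bond, which makes C7 the centre of a chain of two adjacent double bonds. In the aldehyde `[O:2]=[CH:8]c1ccc(C(F)(F)F)cc1`, the new double bond joins C8 to O2, and C8 is a stereocentre no longer.

Barriers from the reactant at its lowest located minimum, in electronic energy, in the gas phase, on geometries optimised at B3LYP-D3(BJ)/def2-SVP.

Between B3LYP-D3(BJ)/def2-SVP and B3LYP-D3(BJ)/def2-TZVP this step's barrier moves by -2.3 kcal/mol: from 52.3 kcal/mol to 50.0 kcal/mol.

Among the 161 steps of its class computed alike the median move is -2.7 kcal/mol; between -3.6 kcal/mol and -2.3 kcal/mol lie eight of ten: this step lies at the upper edge of that span.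

Add the class's median to a barrier at B3LYP-D3(BJ)/def2-SVP: in eight of ten or more of these steps the sum lay within 0.9 kcal/mol of the barrier at B3LYP-D3(BJ)/def2-TZVP; on a next step of the class allow for as much.

For this step the sum is 49.6 kcal/mol and the barrier at B3LYP-D3(BJ)/def2-TZVP 50.0 kcal/mol: 0.4 kcal/mol apart, within the allowance. With the geometries unchanged, a better level, ωB97M-V/def2-TZVP, gives this step a barrier of 60.5 kcal/mol.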